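`[N-:9]=[N+:3]=[O:7].C/[CH:5]=[CH:8]\C1CCCC1>>C[C@@H:5]1[N:9]=[N:3][O:7][C@@H:8]1C1CCCC1`

`[N-:9]=[N+:3]=[O:7].C/[CH:5]=[CH:8]\CC#N>>C[C@@H:5]1[N:9]=[N:3][O:7][C@@H:8]1CC#N`

As drawn, from left to right, either reaction is a 1,3-dipolar cycloaddition of nitrous oxide to an alkene.

Same in both: nitrous oxide, a chain of three atoms with N9 at one end, N3 in the middle and O7 at the other end. As drawn, N9 carries the formal negative charge and N3 the formal positive one. Also the same: the alkene's C5-C8 double bond, drawn cis, with a methyl group on C5. Two bonds form in each reaction: O7-C8 and N9-C5. No bond breaks outright as drawn. C5-C8 drops to a single bond, and O7-N3 drops to a single bond. The one thing changed is the group on C8. The cyclopentyl member has a saturated ring of five carbons there, attached through one ring carbon. The cyanomethyl member has a methylene carbon attached to C8, and that methylene carries the cyano group. Note for later: in both members the group sits directly on a reacting atom, C8, one end of the new O7-C8 bond. Each product is a five-membered ring of C5, N9, N3, O7 and C8, with a double bond between N9 and N3, the methyl group on C5 and the varied group on C8.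

Both members' barriers are counted from the separated molecules; gaps of 1.0 kcal/mol or less are left uncalled; all barriers here are electronic energies from one level, B3LYP-D3(BJ)/def2-SVP; the geometries come from the gas phase for both media.

In the gas phase the calculation gives 22.0 kcal/mol for the cyclopentyl member and 23.3 kcal/mol for the cyanomethyl member; the gap is 1.3 kcal/mol, and the lower barrier is the cyclopentyl member's.

In a conductor-like polarizable continuum model of acetonitrile, the cyclopentyl member has a barrier of 21.9 kcal/mol and the cyanomethyl member one of 23.9 kcal/mol; the cyclopentyl member's is the lower by 2.0 kcal/mol.

From the gas phase to the conductor-like model of acetonitrile the cyclopentyl member's barrier moves by -0.1 kcal/mol and the cyanomethyl member's by +0.6 kcal/mol; the gap, the cyanomethyl member's barrier less the cyclopentyl member's, goes from +1.3 kcal/mol to +2.0 kcal/mol: a move of 0.7 kcal/mol.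

With 214 pairs of 201 reactions of this class counted, a gap moves by 0.5 kcal/mol in the median where a barrier moves by 0.4 kcal/mol (sizes alone), and by 1.0 kcal/mol or less in eight pairs of ten; where the gap is called in the gas phase, in 120 pairs, the order holds in the conductor-like model of acetonitrile in 108, turns in none and is too close to call in 12; this pair is one of those counted.

When a further pair of the class is taken up, the gap in the gas phase carries over to the conductor-like model of acetonitrile as it is, within 1.0 kcal/mol in eight cases of ten; the barriers themselves move no further in this class: 0.4 kcal/mol in the median against 0.5 kcal/mol; how true the continuum model is lies outside these numbers.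

This pair's gap moves by 0.7 kcal/mol, within the allowance of 1.0 kcal/mol; the pair's order holds: the cyclopentyl member has the lower barrier in the gas phase and in the conductor-like model of acetonitrile.

How often such an estimate holds was counted on some computed cases of the class; for further cases it may hold less often.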